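Let us start at the board with the two molecules. On the left we draw `[S-:1][N+:7]#[C:3]c1ccccc1`: C3 carries a phenyl group and is triply bonded to N7, N7 has a formal plus charge, and S1, at the end of the chain, has a formal minus charge. Its partner is `[CH:9]#[C:2]Br`, with a bromine on C2 and a hydrogen on C9, and a triple bond between those two carbons.

Written out with labels, the step is `c1ccc([C:3]#[N+:7][S-:1])cc1.Br[C:2]#[CH:9]>>Br[c:2]1[c:3](-c2ccccc2)[n:7][s:1][cH:9]1`.

As drawn, from left to right, this step is a 1,3-dipolar cycloaddition of a nitrile sulfide to an alkyne.

Two bonds must form, C3-C2 and S1-C9. The chain of S1, N7 and C3 and the pair C2 and C9 then make up a five-membered ring as drawn. In that ring the phenyl group on C3 stands next to the bromine on C2, and C9 keeps its hydrogen, bonded to S1 on one side and C2 on the other.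

The saddle point and the minima on both sides were optimised at B3LYP-D3(BJ)/def2-SVP, and every other level is a single point on those geometries. We have two questions for the board. How high is the barrier for this step at each level? And how far does each number stand from the one at the level of the geometry?

What follows is electronic energy at B3LYP-D3(BJ)/def2-SVP in the gas phase, with each barrier counted from the separated molecules, wherever nothing else is named. The calculation gives a 7.8 kcal/mol barrier at B3LYP-D3(BJ)/def2-SVP in the gas phase, in electronic energy, above the separated molecules. We take the levels one functional after another, and one basis set after another within a functional. The next line on the board is a 16.0 kcal/mol barrier at B3LYP/def2-SVP//B3LYP-D3(BJ)/def2-SVP in the gas phase, in electronic energy, above the separated molecules. Under it we write a 16.0 kcal/mol barrier at B3LYP/6-31G(d)//B3LYP-D3(BJ)/def2-SVP in the gas phase, in electronic energy, above the separated molecules. Another functional brings a 12.2 kcal/mol barrier at M06-2X/6-31G(d)//B3LYP-D3(BJ)/def2-SVP in the gas phase, in electronic energy, above the separated molecules. Then comes a 7.6 kcal/mol barrier at PBE0-D3(BJ)/def2-SVP//B3LYP-D3(BJ)/def2-SVP in the gas phase, in electronic energy, above the separated molecules. The last line carries a 13.9 kcal/mol barrier at ωB97X-D/def2-TZVP//B3LYP-D3(BJ)/def2-SVP in the gas phase, in electronic energy, above the separated molecules.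

Now we turn to the two ends of the step, the ring on the right against the two molecules on the left. We begin this column with a -82.8 kcal/mol reaction energy at B3LYP-D3(BJ)/def2-SVP in the gas phase, in electronic energy, between the separate, relaxed molecules of the two sides. Beneath it goes a -74.3 kcal/mol reaction energy at B3LYP/def2-SVP//B3LYP-D3(BJ)/def2-SVP in the gas phase, in electronic energy, between the separate, relaxed molecules of the two sides. The next entry is a -76.2 kcal/mol reaction energy at B3LYP/6-31G(d)//B3LYP-D3(BJ)/def2-SVP in the gas phase, in electronic energy, between the separate, relaxed molecules of the two sides. Then we add a -85.9 kcal/mol reaction energy at M06-2X/6-31G(d)//B3LYP-D3(BJ)/def2-SVP in the gas phase, in electronic energy, between the separate, relaxed molecules of the two sides. The fifth entry is a -92.8 kcal/mol reaction energy at PBE0-D3(BJ)/def2-SVP//B3LYP-D3(BJ)/def2-SVP in the gas phase, in electronic energy, between the separate, relaxed molecules of the two sides. The column closes with a -87.1 kcal/mol reaction energy at ωB97X-D/def2-TZVP//B3LYP-D3(BJ)/def2-SVP in the gas phase, in electronic energy, between the separate, relaxed molecules of the two sides.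

Back to the barriers, and to our second question, in the same order of levels. We begin with the dispersion term: at B3LYP-D3(BJ)/def2-SVP, in electronic energy, the D3(BJ) dispersion term lowers the barrier, counted from the separated molecules, by 8.2 kcal/mol. Next on the board, from B3LYP-D3(BJ)/def2-SVP to B3LYP/6-31G(d)//B3LYP-D3(BJ)/def2-SVP the barrier, counted from the separated molecules, rises by 8.2 kcal/mol; both barriers are in electronic energy in the gas phase. For the following line, from B3LYP-D3(BJ)/def2-SVP to M06-2X/6-31G(d)//B3LYP-D3(BJ)/def2-SVP the barrier, counted from the separated molecules, rises by 4.4 kcal/mol; both barriers are in electronic energy in the gas phase. One line further down, from B3LYP-D3(BJ)/def2-SVP to PBE0-D3(BJ)/def2-SVP//B3LYP-D3(BJ)/def2-SVP the barrier, counted from the separated molecules, moves by 0.2 kcal/mol: the two values count as about the same; both barriers are in electronic energy in the gas phase. And for the last line of the board, from B3LYP-D3(BJ)/def2-SVP to ωB97X-D/def2-TZVP//B3LYP-D3(BJ)/def2-SVP the barrier, counted from the separated molecules, rises by 6.1 kcal/mol; both barriers are in electronic energy in the gas phase.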